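The trifluoromethyl member is drawn as `O=[C:3]1[CH2:6][CH:4]=[C:9](C(F)(F)F)[CH2:7][O:5]1>>O=[C:3]=[O:5].FC(F)(F)[C:9]([CH:4]=[CH2:6])=[CH2:7]`, and the fluoro member as `O=[C:3]1[CH2:6][CH:4]=[C:9](F)[CH2:7][O:5]1>>O=[C:3]=[O:5].F[C:9]([CH:4]=[CH2:6])=[CH2:7]`. Taken from left to right as drawn, the one reaction is a retro-hetero-Diels-Alder loss of carbon dioxide from a 3,6-dihydro-2-pyranone to a diene and so is the other.

In both members a single molecule stands on the left-hand side: a six-membered ring holding a carbonyl group, a ring oxygen and one carbon-carbon double bond. On the right-hand side stand two molecules, carbon dioxide and an open-chain diene. Read around the ring, the atoms run O5, C3, C6, C4, C9, C7 and back to O5, and the ring double bond lies between C4 and C9. Two ring bonds are gone on the right-hand side: C6-C3 breaks and C7-O5 breaks. C6-C4 rises to a double bond, and so does C9-C7; these are the double bonds of the diene. O5-C3 rises to a double bond in carbon dioxide. C4-C9 drops to a single bond, and it links the two double bonds of the diene. The one group changed from member to member stands on C9: a trifluoromethyl group in the trifluoromethyl member, a fluorine atom in the fluoro member. On each side it sits directly on C9, an atom whose bonds change. C9 is itself in neither broken bond, and its neighbour C7 is in one of them.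

Reaction energies are ranked with their signs, the more negative being the lower, and not ranked at 1.0 kcal/mol or less apart; neither the kind of energy nor the medium changes: each number is an electronic reaction energy in the gas phase; the four numbers rest on the structures optimised at B3LYP-D3(BJ)/def2-SVP; one definition serves both members: right-hand side less left-hand side, taken between the separate, relaxed molecules of the two sides. For the reaction energy at B3LYP-D3(BJ)/def2-SVP the calculation returns 2.7 kcal/mol for the trifluoromethyl member and -1.4 kcal/mol for the fluoro member; the difference comes to 4.1 kcal/mol, and the lower value belongs to the fluoro member. At B3LYP-D3(BJ)/def2-TZVP the reaction energy of the trifluoromethyl member is -3.5 kcal/mol and that of the fluoro member -7.4 kcal/mol: a difference of 3.9 kcal/mol, and the fluoro member lies lower. The fluoro member's reaction energy less the trifluoromethyl member's equals the energy of an exchange on paper, in which the fluoro member's reaction runs forwards and the trifluoromethyl member's backwards. Putting B3LYP-D3(BJ)/def2-TZVP in place of B3LYP-D3(BJ)/def2-SVP shifts the trifluoromethyl member's reaction energy by -6.2 kcal/mol and the fluoro member's by -6.0 kcal/mol; the difference was -4.1 kcal/mol and becomes -3.9 kcal/mol: a change of 0.2 kcal/mol. For 387 pairs from 306 reactions of the class, 0.3 kcal/mol is the median size of a difference's change, 6.6 kcal/mol that of a reaction energy's shift; in eight pairs out of ten the change is 0.8 kcal/mol or less; for the 285 pairs that can be ranked at B3LYP-D3(BJ)/def2-SVP, the ranking at B3LYP-D3(BJ)/def2-TZVP is the same in 259, reversed in none and too close to call in 26; that count includes this pair. Given a further pair from this class, estimate the difference at B3LYP-D3(BJ)/def2-TZVP by the one at B3LYP-D3(BJ)/def2-SVP; eight times out of ten the two lie within 0.8 kcal/mol; of the 285 ranked pairs the ranking survives in 259; for a single reaction energy the median shift is 6.6 kcal/mol, two times the difference's 0.3 kcal/mol or more; the counts compare one setting with the other and give no verdict on either level. For this pair the rule is off by 0.2 kcal/mol, a miss within the 0.8 kcal/mol that covers eight pairs in ten; at B3LYP-D3(BJ)/def2-SVP as at B3LYP-D3(BJ)/def2-TZVP, the lower reaction energy belongs to the fluoro member.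

How often such an estimate holds was counted on some computed cases of the class; for further cases it may hold less often.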